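Here is the reaction as drawn: `CC[C:1](C)=[C:9]=O.FC(F)[CH:8]=[O:3]>>CC[C@@:1]1(C)[C:9](=O)[O:3][C@H:8]1C(F)F`. The left-hand partner is a ketene. Its end carbon, C1, carries an ethyl group and a methyl group and no hydrogen, and it is double-bonded to C9, which is also double-bonded to its own oxygen. The right-hand partner is an aldehyde. Its carbonyl carbon, C8, carries one hydrogen and a difluoromethyl group, and its carbonyl oxygen is O3. The two fluorines therefore sit one carbon away from C8, while the ethyl and methyl groups sit directly on C1.

Now look at the right-hand side. The product is a beta-lactone: a four-membered ring of three carbons and one oxygen, with a carbonyl group on one of the ring carbons. Follow the connections in the product: C1 is joined to C9, C9 to O3, O3 to C8, and C8 back to C1. Two of those links are new. C1-C8 forms and joins the two carbon skeletons, and C9-O3 forms and joins the central ketene carbon to the aldehyde oxygen. The other two links were double bonds in the partners: C1-C9 drops to a single bond, and C8-O3 drops to a single bond. Both partners bring a carbon-oxygen double bond, but only the one from the aldehyde is used up. C9 keeps its double bond to oxygen and ends as the carbonyl carbon of the lactone. C1 ends with four different groups: ethyl, methyl, C8 and C9. C8 also ends with four: hydrogen, difluoromethyl, O3 and C1.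

How high is the pass on the way from the two partners to this product?

Energies are electronic, at B3LYP-D3(BJ)/def2-SVP; the barrier is counted from the complex of the two partners; each number in a solvent rests on single points at the gas-phase geometries and is set against the gas phase; 0.5 kcal/mol or less counts as about the same. The calculation gives this step a barrier of 25.6 kcal/mol in the gas phase. For acetonitrile, the conductor-like model lowers the barrier by 2.4 kcal/mol; SMD lowers it by 2.0 kcal/mol. For toluene, the conductor-like model lowers the barrier by 1.2 kcal/mol; SMD lowers it by 0.8 kcal/mol. Acetonitrile leaves the barrier 1.2 kcal/mol below where toluene leaves it, both in the conductor-like model. By charge is meant the IAO charge. The labelled atoms are C1 and C9 of the ketene and C8 and O3 of the aldehyde, with C1-C8 and C9-O3 as the new bonds, while C1-C9 and C8-O3 drop to single bonds. Signs aside, the labelled atoms bear 0.16 e more charge at the transition state than at the reactant end of the path. In every 100 steps computed alike whose labelled atoms bear over 0.10 e more charge, signs aside, at the transition state, acetonitrile in the conductor-like model lowers the barrier in 64, raises it in 16 and leaves it about the same in 20: this step belongs to the 64 with the lower barrier; in SMD acetonitrile lowers this step's barrier.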